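What could the forecaster see, and what was hidden from it? It saw two drawn amides, `N[CH:2]=[O:6]` and `C[C:3]([NH2:8])=O`, the product `C[C:3](=O)[O:6][CH:2](N)[NH2:8]`, and the list of bonds that change. It saw no energy, no length and no bond order. For names, partner A is `N[CH:2]=[O:6]`, which bears C2 and O6, and partner B is `C[C:3]([NH2:8])=O`, which bears C3 and N8. Read off the drawings, N8-C2 forms, C3-O6 forms, and C3-N8 breaks, so the reacting atoms C2, O6, C3 and N8 close a ring of four atoms at the transition state.

How did the reasoning go from there? The forecaster reasoned that the lone pair of the attacking nitrogen is shared with its own carbonyl group, so that it should be a weak nucleophile. It thought the formyl carbon should be a dulled electrophile, since that carbon has a nitrogen lone pair of its own beside it. The forecaster judged the departing nitrogen to be a poor leaving group that would have to go without a proton to help it. From these points it expected a barrier of the kind that uncatalysed four-centre exchanges of amides would have. The forecaster assumed that the product would be the less stable side, and it concluded that the transition state should be late. It expected the bond from nitrogen to the exposed formyl carbon to be the more developed of the two new bonds, and the bond from oxygen to the acetyl carbon should then be the longer one.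

What has to be known first is the geometry of the saddle point. The optimised structure has an N8-C2 distance of 1.72 Å at the transition state. On that distance, the forecast of 1.65 Å for N8-C2 came out 0.07 Å too short, which counts as a hit. What of the other new bond? In the same structure one finds a C3-O6 distance of 1.77 Å. The forecast of 1.88 Å for C3-O6 came out 0.11 Å too long, which counts as a hit. The bond that is given up shows a C3-N8 distance of 1.63 Å, set against a C3-N8 distance of 1.36 Å at the reactant end of the path.

Is this point a true saddle? The vibrational analysis yields a single imaginary frequency of 484i cm-1.

How high does it lie? A convention is needed before any energy: energies are given in electronic energy at ωB97M-V/def2-TZVP//B3LYP-D3(BJ)/def2-SVP in the gas phase, unless something else is named, and a barrier is counted from the separated molecules. What does bending the two molecules cost? Here the 23.2 kcal/mol of electronic energy to distort partner A, the 30.7 kcal/mol of electronic energy to distort partner B and the electronic interaction energy of -8.4 kcal/mol between them add up to the barrier of 45.5 kcal/mol in electronic energy above the separated molecules at B3LYP-D3(BJ)/def2-SVP in the gas phase. The question of the height itself is answered by a barrier in electronic energy above the separated molecules at ωB97M-V/def2-TZVP//B3LYP-D3(BJ)/def2-SVP in the gas phase that comes to 46.0 kcal/mol. As to the height, the blind forecast of 42.0 kcal/mol for the barrier in electronic energy above the separated molecules at ωB97M-V/def2-TZVP//B3LYP-D3(BJ)/def2-SVP in the gas phase came out 4.0 kcal/mol too low.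

How far have the bonds come at this point? A definition is needed: by bond order is meant the Wiberg bond order in the IAO basis, by charge the IAO charge, at B3LYP-D3(BJ)/def2-SVP. By that measure N8-C2 stands at 60% of its change in bond order at the transition state, and C3-O6 stands at 40% of its change in bond order. For the breaking bond, C3-N8 stands at 43% of its change in bond order. Over the set, on average the three forming and breaking bonds stand at 48% of their change in bond order. Regarding where the saddle point stands along the path, the blind forecast that the transition state would be late does not hold: the saddle point is central.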